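Let's start with what is drawn: `CS[C:5](=[S:2])[O:3][C@H:4](C(F)(F)F)[CH2:8]C(C)=O>>CS[C:5]([SH:2])=[O:3].CC(=O)/[CH:8]=[CH:4]\C(F)(F)F`. What sits around the reacting atoms? C4 carries the trifluoromethyl group and the oxygen O3, and its neighbour C8 carries the acetyl group and the hydrogen H8. O3 leads on to C5, which bears a methylsulfanyl group and the doubly bonded sulfur S2. The step drawn here, read from left to right, is a Chugaev elimination.

Which bonds must change? H8-S2 forms, while H8-C8 and C4-O3 break. C8-C4 rises to a double bond, O3-C5 rises to a double bond, and C5-S2 drops to a single bond. At the transition state the reacting atoms form a ring of six atoms. Its shape here is s-cis: the oxygen of the acetyl group lies on the same side of its bond to C8 as the forming double bond C8-C4.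

How high should the climb be? The forecaster reasoned that a hydrogen next to a ketone should pass to sulfur more easily than a plain alkyl hydrogen. It expected the s-cis arrangement to give some of that saving back. For the reaction energy, the forecaster reasoned that turning a carbon-sulfur double bond into a carbon-oxygen double bond would be strongly favourable. It expected the split into two molecules and the cis arrangement of the acetyl and trifluoromethyl groups to outweigh that gain.

Now to the calculation, and first to its terms: the setting, unless another is named: electronic energy, ωB97M-V/def2-TZVP//B3LYP-D3(BJ)/def2-SVP, the gas phase, with a barrier measured from the reactant at its lowest located minimum. The saddle point stands at a 46.9 kcal/mol barrier at ωB97M-V/def2-TZVP//B3LYP-D3(BJ)/def2-SVP in the gas phase, in electronic energy, above the reactant at its lowest located minimum. The blind forecast of 32.0 kcal/mol for the barrier in electronic energy above the reactant at its lowest located minimum at ωB97M-V/def2-TZVP//B3LYP-D3(BJ)/def2-SVP in the gas phase turned out 14.9 kcal/mol too low.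

From where do you count? The minimum at the reactant end of the path is a starting point of its own, and from there you get a 46.9 kcal/mol barrier at ωB97M-V/def2-TZVP//B3LYP-D3(BJ)/def2-SVP in the gas phase, in electronic energy, above the minimum at the reactant end of the path.

Now keep the geometries and change the level: the barrier in electronic energy above the reactant at its lowest located minimum in the gas phase, always with the saddle point and the minima on both sides as optimised at B3LYP-D3(BJ)/def2-SVP, comes to 40.8 kcal/mol at B3LYP-D3(BJ)/def2-SVP, 49.0 kcal/mol at M06-2X/6-31G(d), 45.5 kcal/mol at ωB97X-D/6-311+G(d,p), 45.9 kcal/mol at ωB97X-D/def2-TZVP and 46.9 kcal/mol at ωB97M-V/def2-TZVP. How far does each level move from the geometry's own? Going from B3LYP-D3(BJ)/def2-SVP to M06-2X/6-31G(d)//B3LYP-D3(BJ)/def2-SVP, in electronic energy in the gas phase, raises the barrier, counted from the reactant at its lowest located minimum, by 8.2 kcal/mol. Next, going from B3LYP-D3(BJ)/def2-SVP to ωB97X-D/6-311+G(d,p)//B3LYP-D3(BJ)/def2-SVP, in electronic energy in the gas phase, raises the barrier, counted from the reactant at its lowest located minimum, by 4.7 kcal/mol. Then, going from B3LYP-D3(BJ)/def2-SVP to ωB97X-D/def2-TZVP//B3LYP-D3(BJ)/def2-SVP, in electronic energy in the gas phase, raises the barrier, counted from the reactant at its lowest located minimum, by 5.1 kcal/mol.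

And what does a surrounding medium do? At B3LYP-D3(BJ)/def2-SVP, in electronic energy, a conductor-like polarizable continuum model of acetonitrile in place of the gas phase lowers the barrier, counted from the reactant at its lowest located minimum, by 1.8 kcal/mol. In the same way, at B3LYP-D3(BJ)/def2-SVP, in electronic energy, the SMD (solvation model based on density) continuum model of acetonitrile in place of the gas phase lowers the barrier, counted from the reactant at its lowest located minimum, by 1.7 kcal/mol. Switch the medium, and at B3LYP-D3(BJ)/def2-SVP, in electronic energy, a conductor-like polarizable continuum model of toluene in place of the gas phase moves the barrier, counted from the reactant at its lowest located minimum, by 0.9 kcal/mol: the two values count as about the same. Then, at B3LYP-D3(BJ)/def2-SVP, in electronic energy, the SMD (solvation model based on density) continuum model of toluene in place of the gas phase moves the barrier, counted from the reactant at its lowest located minimum, by 0.8 kcal/mol: the two values count as about the same.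

Where does the step lead? The path ends with a reaction energy of 11.5 kcal/mol at ωB97M-V/def2-TZVP//B3LYP-D3(BJ)/def2-SVP in the gas phase, in electronic energy, between the minima at the two ends of the path. You also get a reaction energy of 10.9 kcal/mol at B3LYP-D3(BJ)/def2-SVP in the gas phase, in electronic energy, between the minima at the two ends of the path. Finally you have a reaction energy of 16.2 kcal/mol at ωB97M-V/def2-TZVP//B3LYP-D3(BJ)/def2-SVP in the gas phase, in electronic energy, between the separate, relaxed molecules of the two sides. The blind forecast of 7.0 kcal/mol for the reaction energy in electronic energy between the separate, relaxed molecules of the two sides at ωB97M-V/def2-TZVP//B3LYP-D3(BJ)/def2-SVP in the gas phase turned out 9.2 kcal/mol too low.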